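Looking at the two structures, the forecaster thought at once of a cycloaddition that should close a pyrazoline-type ring in one go. Writing the pieces down for later: partner A is `C[N-:3][N+:4]#[C:5]C(F)(F)F`, which bears N3, N4 and C5, and partner B is `[CH2:1]=[CH:7]NC(C)=O`, which bears C1 and C7. The whole step, with labels, is `C[N-:3][N+:4]#[C:5]C(F)(F)F.CC(=O)N[CH:7]=[CH2:1]>>CC(=O)N[C@@H:7]1[C:5](C(F)(F)F)=[N:4][N:3](C)[CH2:1]1`. As drawn, two new bonds are needed. C5-C7 forms between the carbon that bears the trifluoromethyl group and the alkene carbon that bears the acetamido nitrogen. N3-C1 forms between the methyl-bearing nitrogen and the methylene end of the alkene. The product ring as drawn has five members: C1, N3, N4, C5 and C7.

Now the forecaster's line of thought. The forecaster reasoned that the trifluoromethyl group would pull density out of partner A and make C5 its most electrophilic site. It reasoned that the acetamido nitrogen would push density through C7 onto C1, so that C1 would be the most nucleophilic site of partner B. The forecaster concluded that the pairing asked about would fail to bring the strongest donor site and the strongest acceptor site together. The barrier was therefore expected to sit above what the other pairing would give. The forecaster thought it would still stay within easy reach, because it judged both partners to be reactive toward each other.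

On geometry the forecaster expected two unequal contacts. It reasoned that the carbon-carbon contact would profit from the electrophilic C5 and from the better orbital overlap, so C5-C7 should be the shorter one and N3-C1 should trail. The forecaster judged that both distances would be long next to the final single bonds and that the partners would be only slightly distorted there, so the transition state should come early on the path.

On to the calculation, geometry to start with. The reacting atoms form a ring of five atoms at the saddle point, which has a single imaginary frequency of 345i cm-1. For the carbon-carbon contact, the optimised structure has C5-C7 at 2.36 Å at the transition state, to be set beside C5-C7 at 1.52 Å at the product end of the path. The blind forecast of 2.20 Å for C5-C7 at the transition state is 0.16 Å shorter than the calculated value. The nitrogen-carbon contact comes out as N3-C1 at 2.32 Å, and the ring ends up with N3-C1 at 1.47 Å at the product end of the path. For this second distance, the blind forecast of 2.35 Å for N3-C1 at the transition state is 0.03 Å longer than the calculated value and counts as a hit.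

Next question: how far along are the bonds? A note on definitions: bond orders are Wiberg bond orders in the IAO basis and charges are IAO charges, at B3LYP-D3(BJ)/def2-SVP. The computed values say that the bond order of C5-C7 at the transition state, 0.25, and that of N3-C1, 0.25, are about the same. In terms of progress, on average the two forming bonds stand at 26% of their change in bond order at the transition state. Along the whole path, the path has a single stage, and along the path N3-C1 and C5-C7 change together. The old multiple bonds can be checked too: the alkene shows a bond order of 1.60 for C7-C1 at the transition state, and partner A shows a bond order of 1.99 for C5-N4. As to where the saddle point sits, the blind forecast that the transition state would be early holds: this is an early transition state.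

Charge flow, noted for completeness: partner B has given up 0.05 e of charge at the transition state. On the orbital side, the gap from the HOMO of partner A to the LUMO of partner B at B3LYP-D3(BJ)/def2-SVP, 6.7 eV, is larger than the gap from the HOMO of partner B to the LUMO of partner A at B3LYP-D3(BJ)/def2-SVP, 4.8 eV.

Finally the energies. Convention for my notes: what follows is electronic energy at ωB97M-V/def2-TZVP on geometries from B3LYP-D3(BJ)/def2-SVP in the gas phase wherever nothing else is named, with each barrier counted from the separated molecules. Splitting the barrier at the geometry level, the 13.8 kcal/mol of electronic energy to distort partner A, the 3.8 kcal/mol of electronic energy to distort partner B and the electronic interaction energy of -14.6 kcal/mol between them add up to the barrier of 3.0 kcal/mol in electronic energy above the separated molecules at B3LYP-D3(BJ)/def2-SVP in the gas phase. Ring closure comes with a -70.2 kcal/mol reaction energy in electronic energy between the separate, relaxed molecules of the two sides at ωB97M-V/def2-TZVP//B3LYP-D3(BJ)/def2-SVP in the gas phase. The number to remember for the climb is a barrier of 8.4 kcal/mol in electronic energy above the separated molecules at ωB97M-V/def2-TZVP//B3LYP-D3(BJ)/def2-SVP in the gas phase. Against that value, the blind forecast of 11.0 kcal/mol for the barrier in electronic energy above the separated molecules at ωB97M-V/def2-TZVP//B3LYP-D3(BJ)/def2-SVP in the gas phase lies 2.6 kcal/mol over the calculated value.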